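`FC(F)(F)[C:7]#[N+:2][O-:8].C/[N:5]=[CH:6]/CC(F)(F)F`

Bonds to make here are C7-N5 and O8-C6, and no atom pair is parted in the reaction as drawn: `FC(F)(F)[C:7]#[N+:2][O-:8].C/[N:5]=[CH:6]/CC(F)(F)F>>C[N:5]1[C:7](C(F)(F)F)=[N:2][O:8][C@H:6]1CC(F)(F)F`. The step drawn here, read from left to right, is a 1,3-dipolar cycloaddition of a nitrile oxide to an imine.

Left side, molecule one: the nitrile oxide `[O-:8][N+:2]#[C:7]C(F)(F)F`. A trifluoromethyl group sits on C7, C7-N2 is a triple bond, and O8 hangs on N2. Formal charges: plus on N2, minus on O8.

Left side, molecule two: the imine `C/[N:5]=[CH:6]/CC(F)(F)F`. N5 carries a methyl group and is double-bonded to C6. C6 has one hydrogen and a methylene group that ends in a second trifluoromethyl group. The methyl group and that methylene are drawn trans across N5-C6.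

Right side: a single neutral molecule, `C[N:5]1[C:7](C(F)(F)F)=[N:2][O:8][C@H:6]1CC(F)(F)F`, with no formal charges. Its ring has five atoms, in the order N5, C7, N2, O8, C6. The new bond C7-N5 ties the nitrile oxide carbon to the imine nitrogen, and the new bond O8-C6 ties the oxygen to the imine carbon. N5-C6 drops to a single bond. C7-N2 is drawn as a double bond in the ring. N5 now has three single bonds, to the methyl carbon, C6 and C7. C7 keeps its trifluoromethyl group and stands between the two ring nitrogens. C6 carries four different substituents: hydrogen, the methylene group, O8 and N5. Its configuration is specified in the drawing.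

All energies are electronic energies in the gas phase; each reaction energy is taken between the separate, relaxed molecules of the two sides; one set of geometries, optimised at B3LYP-D3(BJ)/def2-SVP, serves both levels. At M06-2X/def2-TZVP this step's reaction energy is -47.6 kcal/mol; at ωB97M-V/def2-TZVP it is -49.5 kcal/mol; the shift is -1.9 kcal/mol. In this class, with 74 steps counted, the median shift is -2.8 kcal/mol, with eight of ten between -3.5 kcal/mol and -1.8 kcal/mol; among those counted, this step lies inside that span. For a further step of this class, take 2.8 kcal/mol off its reaction energy at M06-2X/def2-TZVP to estimate the one at ωB97M-V/def2-TZVP, give or take 1.0 kcal/mol, that span's farthest reach from its median; that margin is on the change of level alone. This step by the rule: -47.6 kcal/mol less 2.8 kcal/mol comes to -50.4 kcal/mol; the value computed at ωB97M-V/def2-TZVP is -49.5 kcal/mol; the difference, 0.9 kcal/mol, is inside the margin.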